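`C/[CH:6]=[C:7](\N)[C:5](C)(C)[OH:8]`

Question: what does replacing the amino group on C7 by a methyl group do to the barrier of this shift of a hydroxyl group, and what does each saddle point look like?

Read the structures as drawn. The amino member is `C/[CH:6]=[C:7](\N)[C:5](C)(C)[OH:8]>>C[CH:6]([OH:8])[C:7](N)=[C:5](C)C` and the methyl member is `C/[CH:6]=[C:7](\C)[C:5](C)(C)[OH:8]>>C[CH:6]([OH:8])[C:7](C)=[C:5](C)C`. In both reactants the oxygen O8 of the hydroxyl group sits on C5, which also bears two methyl groups. C5 is bonded to C7, and C7 is double-bonded to C6, which carries one methyl group and one hydrogen. Between reactant and product C5-O8 breaks and C6-O8 forms. C6-C7 drops to a single bond and C5-C7 rises to a double bond. The reacting atoms C5, C7, C6 and O8 make a ring of four atoms at the saddle point. The varied group stands on C7, the middle carbon of the three. C7 has no bond to O8 in reactant or product, and it is next to both carbons that exchange the oxygen.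

The forecaster pictured the three carbons at the saddle point as a cation-like allyl unit, with the positive charge expected on C5 and C6. It reasoned that an amino group on C7 could not deliver its lone pair to those two carbons. The forecaster thought the weightier effect would lie in the reactant, where the nitrogen lone pair should be conjugated with the double bond between C6 and C7. That stabilisation was expected to be partly given up at the saddle point, while the methyl member would have nothing of the kind to give up. The forecaster concluded that the methyl member would have the lower barrier.

Now the energies are needed: energies are given in electronic energy at B3LYP-D3/TZVP in the gas phase, unless something else is named, and a barrier is counted from the reactant as the data set optimised it on its own. The energies are the RGD1 data set's own, at B3LYP-D3/TZVP; the set assigned each saddle point to its reaction with a trained classifier and reports no path followed from any of them at a DFT level; bond orders and charges are ours, at B3LYP-D3(BJ)/def2-SVP on the data set's geometries. On the two barriers: the blind forecast that the methyl member would have the lower barrier holds: the barrier in electronic energy at B3LYP-D3/TZVP in the gas phase (above the reactant as the data set optimised it on its own) for the amino member, 64.8 kcal/mol, is higher than that for the methyl member, 58.9 kcal/mol. The calculation gives the difference directly: the barrier in electronic energy at B3LYP-D3/TZVP in the gas phase (above the reactant as the data set optimised it on its own) of the amino member lies 5.9 kcal/mol above that of the methyl member. On the size of that gap: the blind forecast of 3.0 kcal/mol for the gap by which the methyl member would lie below the other, both barriers taken in electronic energy at B3LYP-D3/TZVP in the gas phase (above the reactant as the data set optimised it on its own), came out 2.9 kcal/mol too small.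

Next come the two saddle points. In what follows, by bond order is meant the Wiberg bond order in the IAO basis, at B3LYP-D3(BJ)/def2-SVP on the data set's geometries. The breaking bond is at the carbon with the two methyl groups, and in the amino member C5-O8 is further along than C6-O8 at the transition state of the amino member. The calculation finds that C6-O8 at the transition state of the amino member, 2.25 Å, is shorter than C5-O8, 2.31 Å. Turning to the methyl member, at the transition state of the methyl member, C5-O8 is further along than C6-O8. There the calculation finds that C5-O8 at the transition state of the methyl member, 2.29 Å, is longer than C6-O8, 2.24 Å. Set side by side, the two members are about the same in the C6-O8 distance, the C5-O8 distance, the share of its change in bond order that C6-O8 has made and the share of its change in bond order that C5-O8 has made, all at the transition state. As to position, the transition state is central in both members. For the two sides of the step, the calculation finds that the reaction energy in electronic energy at B3LYP-D3/TZVP in the gas phase (between the molecules of the two sides, each as the data set optimised it on its own) for the methyl member, 2.2 kcal/mol, and that for the amino member, 2.8 kcal/mol, are about the same.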